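On seeing `O=[C:5]1O[CH:6]1O.N=[C:2]=[CH2:9]>>[H]/N=[C:2]1\[CH2:9][C:5](=O)O[CH:6]1O`, the forecaster thought of a ring expansion. Partner A is `O=[C:5]1O[CH:6]1O`, which bears C5 and C6, and partner B is `[CH2:9]=[C:2]=N`, which bears C2 and C9.

Reading the drawing: partner A is a three-membered ring of C5, C6 and one oxygen. C5 carries the carbonyl oxygen and C6 carries a hydroxyl group. In partner B the central C2 is double-bonded to the nitrogen on one side and to the methylene carbon C9 on the other. Two bonds form, C6-C2 and C9-C5, and C6-C5 breaks. C9-C2 drops to a single bond. The product is a five-membered ring of C2, C9, C5, the ring oxygen and C6, with the imine on C2.

The forecaster reasoned that C6 could take on positive character from its two oxygens. It judged C6-C5 a weak ring bond that was already polarized. It reasoned that C9 would be the nucleophilic end of partner B and C2 the electrophilic end. The natural pairing would then put C6 with C9. The forecaster concluded that the drawn connections were a polarity mismatch. The forecaster argued that this mismatch and the need to fold the linear partner B into a five-membered ring would rule out a barrierless step. Opening the three-membered ring should pay back a great deal of energy, and the two oxygens should stabilize the charge developing on C6; it concluded that these would keep the barrier down.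

For the geometry, the forecaster expected C6-C5 to be well stretched but unsevered, since that ring bond should lengthen easily once the new contacts begin. The forecaster expected C9-C5 to remain long because it thought the carbonyl carbon the less favored electrophile. Making and breaking should both stand partway along, so the forecaster pictured a central transition state.

Now the calculation. The level is B3LYP-D3(BJ)/def2-SVP in the gas phase and the energies are given in electronic energy, unless something else is named; a barrier is counted from the separated molecules. Getting the first molecule into shape costs 55.5 kcal/mol of electronic energy to distort partner A into its transition-state shape at B3LYP-D3(BJ)/def2-SVP in the gas phase. The second needs 22.9 kcal/mol of electronic energy to distort partner B into its transition-state shape at B3LYP-D3(BJ)/def2-SVP in the gas phase. Contact between them brings an electronic interaction energy of -37.5 kcal/mol between the two distorted partners at the transition state at B3LYP-D3(BJ)/def2-SVP in the gas phase. The step as a whole has a barrier in electronic energy above the separated molecules at B3LYP-D3(BJ)/def2-SVP in the gas phase that comes to 40.8 kcal/mol. The blind forecast of 24.0 kcal/mol for the barrier in electronic energy above the separated molecules at B3LYP-D3(BJ)/def2-SVP in the gas phase lies 16.8 kcal/mol under the calculated value.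

On to the saddle point itself, which has a single imaginary frequency of 542i cm-1. The ring bond starts with C6-C5 at 1.45 Å at the reactant end of the path, and the optimised structure has C6-C5 at 1.69 Å at the transition state. The forecast of 2.00 Å for C6-C5 is 0.31 Å longer than the calculated value.

The new bond on C5 finishes with C9-C5 at 1.53 Å at the product end of the path. The optimised saddle structure has C9-C5 at 1.58 Å at the transition state. The forecast of 2.20 Å for C9-C5 is 0.62 Å longer than the calculated value. The other new bond has C6-C2 at 2.51 Å, and it finishes with C6-C2 at 1.52 Å at the product end of the path.

On the orbital side, the gap from the HOMO of partner A to the LUMO of partner B, 7.5 eV, is larger than the gap from the HOMO of partner B to the LUMO of partner A, 6.1 eV. For electrons and bonds in motion, note that charges are IAO charges and bond orders are Wiberg bond orders in the IAO basis. Between the two molecules, partner B has given up 0.51 e of charge at the transition state. Bond by bond, C9-C5 stands at 86% of its change in bond order at the transition state, C6-C5 stands at 38% of its change in bond order and C6-C2 stands at 13% of its change in bond order. On average the three forming and breaking bonds stand at 46% of their change in bond order. Now the position of the saddle point along the path: the blind forecast that the transition state would be central holds: the transition state is central.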